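Two bonds have to be made and none has to be broken in `C=C/[CH:9]=[N+:2](/C)[CH2-:6].C[C:3]#[C:5]CC#N>>C=C[C@H:9]1[N:2](C)[CH2:6][C:5](CC#N)=[C:3]1C`: C9-C3 forms and C6-C5 forms, each joining a carbon of the first molecule to a carbon of the second. The first molecule is a neutral species drawn with separated charges across three atoms: C9 is doubly bonded to a positive N2, and N2 is singly bonded to C6, a methylene end with the negative charge. N2 carries a methyl group, and C9 carries one hydrogen and a vinyl group. The second molecule is a nitrile with a carbon-carbon triple bond between C3 and C5. C3 bears a methyl group; C5 bears a cyanomethyl group, whose cyano group lies one carbon away from the triple bond. C9-N2 drops to a single bond, and the charges on N2 and C6 are gone. The product holds a new ring of five atoms. In it C9 is a stereocentre, and C3 and C5 are the two ends of the ring's double bond.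

We have computed 33 reactions of this reaction's class ourselves and counted them into a card (the numbers of one class's reactions, counted together); as drawn, each of them is a 1,3-dipolar cycloaddition of an azomethine ylide to an alkyne; all of them pair an azomethine ylide with ethyne or a disubstituted alkyne; for each the path counted is the one that takes the dipole in the form with the group on its substituted carbon end trans to its N-methyl group. The setting: electronic energy, ωB97M-V/def2-TZVP//B3LYP-D3(BJ)/def2-SVP, the gas phase; a barrier is measured from the separated molecules. 1.2 kcal/mol is the card's median barrier, and -4.0 kcal/mol to 3.3 kcal/mol holds eight of ten of its barriers. Estimating each member by the median of all the others gives a mean absolute error of 2.0 kcal/mol, and 58% of the members come out within two kcal/mol. For this reaction the estimate, the median of the other members, is 1.2 kcal/mol. This reaction's calculated barrier is -0.2 kcal/mol. Counted from the separated molecules this barrier is negative: the two first bind to a complex, and the saddle point still lies below where they started. Against the card's middle eight tenths this barrier lies inside the span. The estimate came out 1.4 kcal/mol too high, a miss smaller than the card's mean error of 2.0 kcal/mol. The two forming bonds go by length on the card: the shorter of each reaction with the shorter ones, the longer with the longer; at the saddle point, the shorter forming bond (C6-C5 here) measures 2.28 Å to 2.46 Å in eight of ten of the card's reactions, 2.37 Å by the card's estimate and 2.29 Å in the calculation; the longer forming bond (C9-C3 here) measures 2.49 Å to 2.73 Å in eight of ten of the card's reactions, 2.56 Å by the card's estimate and 2.66 Å in the calculation.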